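`C/[N:9]=[N+:7](\C)[N-:8]C(=O)C(F)(F)F.C1CC1[C:5]#[CH:4]`

The ring of five atoms in which the bonds change is made up of N9, N7 and N8 from one molecule and C4 and C5 from the other: `C/[N:9]=[N+:7](\C)[N-:8]C(=O)C(F)(F)F.C1CC1[C:5]#[CH:4]>>C[N:9]1[N:7](C)[N:8](C(=O)C(F)(F)F)[C:5](C2CC2)=[CH:4]1`. The three nitrogens form an open chain with N7 at its centre. N7 bears a methyl group and the formal positive charge, and a double bond joins it to N9, which bears a methyl group of its own. N8, at the other end of the chain, bears the formal negative charge and a trifluoroacetyl group, attached through its carbonyl carbon. The other molecule is ethynylcyclopropane: a three-membered carbon ring is attached to C5, a triple bond joins C5 to C4, and C4 bears one hydrogen. The two ends of the nitrogen chain add across this triple bond: N9-C4 forms as a new bond, and N8-C5 forms as a new bond. N9-N7 drops to a single bond, and C4-C5 drops to a double bond. The product is a neutral ring of five atoms, three of them nitrogen and two of them carbon. Each of its nitrogens bears one group outside the ring, C5 bears the cyclopropyl ring, and C4 bears the hydrogen.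

This reaction's class has a card (the numbers of one class's reactions, counted together), which rests on 47 reactions of our own computing; each is, as drawn, a 1,3-dipolar cycloaddition of an azimine to an alkyne; these reactions all pair an azimine that bears methyl groups on its middle nitrogen and one end nitrogen and a group on the other, with a terminal alkyne; of each the card counts the path that bonds the substituted carbon of the alkyne to the end nitrogen of the dipole that bears no methyl group; in all they have 15 to 19 non-hydrogen atoms. Measured from the separated molecules, every barrier here is an electronic energy at ωB97M-V/def2-TZVP//B3LYP-D3(BJ)/def2-SVP in the gas phase. From 11.3 kcal/mol to 17.7 kcal/mol run the middle eight tenths of the card's barriers; the median of all is 15.1 kcal/mol. The card's test on itself: each member is left out in turn and given the median of the others; the mean absolute error is 2.4 kcal/mol, and 51% of the estimates lie within two kcal/mol. The estimate for this reaction is 15.2 kcal/mol: the median of the members beside it. Computed, this reaction's barrier comes to 12.3 kcal/mol. Held against the range that eight in ten of the card's barriers fill, this barrier lies inside it. The estimate missed by 2.9 kcal/mol, too high; that is about as large as the card's mean error of 2.4 kcal/mol. At the saddle point, for N9-C4 the card's middle eight tenths run from 1.96 Å to 2.06 Å, the card's estimate is 2.01 Å, the calculated length 2.04 Å; for N8-C5 the card's middle eight tenths run from 2.24 Å to 2.46 Å, the card's estimate is 2.33 Å, the calculated length 2.31 Å. Which of the two forming bonds is the longer, the estimate has right: N8-C5.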